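The molecule is drawn here: `c1c2c(-c3ccc(cc3)Cl)[n:2][c:6]([C:7]([N:4]3[CH2:1]CCC[CH2:5]3)=[O:3])nc2ccc1Cl`. Start at the chlorine on the outer phenyl ring and walk inward. That ring is joined through the carbon opposite its chlorine to the quinazoline, which carries a second chlorine on its benzene ring. The path then crosses the pyrimidine ring to C6, the carbon between N2 and the other ring nitrogen. C6 bears the carbonyl carbon C7, and C7 holds O3 and N4. N4 belongs to a piperidine ring, with the methylene carbons C1 and C5 as its neighbours. The moving part is C7-N4, and the piperidine ring turns about it as one unit. The step is a rotation about the carbon-nitrogen bond in a tertiary amide. In the starting form C5 stands on the side of O3, and in the final form C1 does. The neural network potential OrbMol v2 provided both energies and geometries.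

The forecast, made from the drawing alone, began with the donation from the N4 lone pair into the carbonyl, which held the axis in place. The forecaster took the barrier to be essentially the cost of breaking that donation and treated the motion as nearly degenerate. At the transition state the forecaster pictured the ring on N4 standing roughly perpendicular to the carbonyl plane, with N4 pyramidalised and its lone pair lying in that plane. That lone pair was thought to point away from O3 and towards C6, avoiding the oxygen lone pairs, though N2 was seen to add some electrostatic complication. The electron-poor quinazoline was judged to make the carbonyl a stronger acceptor, which pushed the barrier up relative to a simple benzoyl amide. Against this, the forecaster reckoned that crowding between the ring methylene groups and the heteroaryl ring, probably twisting that ring out of the amide plane, would be relieved at the saddle, and that an isolated molecule, with nothing around it to stabilise a polar ground state, would also keep the barrier modest. The axis was taken to stretch towards single-bond length.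

Counting starts at the starting form, with gas-phase electronic energy, if nothing else is said. The calculation shows a barrier of 20.0 kcal/mol in electronic energy. The path was followed from one initial conformer. The guess for the barrier in electronic energy, 15.5 kcal/mol, was 4.5 kcal/mol too low. The same saddle point carries a free energy barrier of 19.9 kcal/mol at 298 K (low modes after Grimme). The potential aims to copy ωB97M-V with def2-TZVPD. The end minus the start comes to 0.2 kcal/mol in electronic energy, and the two count as level. The free energy of the step at 298 K comes to 0.4 kcal/mol. C5 and C1 are alike in the drawing, so any gap between the ends comes from the shape of the rest.

The geometry completes the account. In the starting form C7-N4 is 1.35 Å, at the top of the barrier 1.42 Å, in the final form 1.35 Å. The guess for the axis at the transition state, 1.45 Å, lay 0.03 Å too long. C7-O3 measures 1.20 Å at the top of the barrier, against 1.22 Å in the starting form and 1.22 Å in the final form. The sum of the three bond angles at N4 goes from 358° in the starting form to about 340° at the top of the barrier and to 358° in the final form. At the top of the barrier both groups on N4 lean toward O3, one on each face of the carbonyl plane. In the starting form the dihedral angle O3-C7-N4-C5 is about -5°, at the top of the barrier 66°, in the final form about 170°. At the top of the barrier the dihedral angle O3-C7-N4-C1 comes to -63°; it is about -170° in the starting form and about 10° in the final form. The group joined through C7-C6 turns as well. The departure from flat about C7-C6 passes from about 85° through about 35° at the top of the barrier to about 80°. In the starting form C7-C6 is 1.51 Å, at the top of the barrier 1.52 Å, in the final form 1.51 Å. Just one of the two paths over the top was computed.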